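Start with what hangs on the reacting carbons. The diene `CS(=O)(=O)[C:5]([CH:6]=[CH2:8])=[CH2:4]` carries a methylsulfonyl group on C5, attached through sulfur; that sulfur also bears two oxygens and a methyl group. C5 is an inner carbon of the diene. Its double bond runs out to C4, a bare methylene end, and its single bond runs to C6, which bears one hydrogen and no group. C6 is double-bonded to C8, the other bare methylene end. The partner is `O=C[C:9](Cl)=[CH2:7]`, a two-carbon alkene with all of its substitution on one carbon: C9 carries a chlorine and an aldehyde group, while C7 is a bare methylene end.

The two molecules join end to end. C8-C7 forms, linking a methylene end of the diene to the methylene end of the alkene. C4-C9 forms, linking the other methylene end of the diene to the carbon with the chlorine and the aldehyde group. C5-C4 drops to a single bond, C8-C6 drops to a single bond, C7-C9 drops to a single bond, and C6-C5 rises to a double bond.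

The product is `CS(=O)(=O)[C:5]1=[CH:6][CH2:8][CH2:7][C@:9](Cl)(C=O)[CH2:4]1`, a six-membered ring that runs C5, C6, C8, C7, C9, C4 and back to C5. The methylsulfonyl group stays on C5, now an alkene carbon of the ring, and C6 keeps its one hydrogen. C8, C7 and C4 are ring methylene groups. C9 is a ring carbon bearing the chlorine and the aldehyde group, and it is drawn as a stereocentre. The aldehyde group stands outside the ring. C4 is the one ring atom between C5 and C9.

A card of this reaction's class is counted over 39 reactions that we have computed ourselves, each with a path that joins its two ends; each is, as drawn, a Diels-Alder reaction; all of them are computed here along the path that puts the dienophile's carbonyl, cyano or nitro group exo (away from the diene's inner carbons) and places the carbon that bears it 1,3 to the diene's substituted carbon on the new ring, and pair a 2-substituted open-chain diene with a 1,1-disubstituted alkene. A barrier counts from the separated molecules; all energies are electronic, at ωB97M-V/def2-TZVP//B3LYP-D3(BJ)/def2-SVP in the gas phase. The card's barriers have a median of 17.6 kcal/mol; eight of ten lie between 15.8 kcal/mol and 18.5 kcal/mol. How far such an estimate carries, the members show: left out in turn and given the median of the others, they are missed by 1.0 kcal/mol on the mean; for 90% of them the estimate lies within two kcal/mol. The card's estimate for this reaction, made without it, comes to 17.6 kcal/mol. The barrier from the calculation itself is 14.5 kcal/mol. That lies under the lower end of the span of the card's middle eight tenths. The estimate missed by 3.1 kcal/mol, too high; that is larger than the card's mean error of 1.0 kcal/mol. At the saddle point, C8-C7: between 1.99 Å and 2.11 Å in eight of ten of the card's reactions, 2.05 Å by the card's estimate, 2.07 Å in the calculation; C4-C9: between 2.45 Å and 2.64 Å in eight of ten of the card's reactions, 2.54 Å by the card's estimate, 2.55 Å in the calculation. As judged by how far its bonds have changed, the saddle point is early.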